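`Cc1c[n:6][c:5]([NH:1][C:7](=[O:2])[C@H:4](CC2CCCC2)n2ccccc2=O)cn1`

Both sides of the step keep every bond: the pyrazine ring with its methyl group, the amide that joins that ring through N1, and at C4 the cyclopentylmethyl arm and the pyridone ring, with the configuration at C4 untouched.

`Cc1c[n:6][c:5]([NH:1][C:7](=[O:2])[C@H:4](CC2CCCC2)n2ccccc2=O)cn1`

The moving part is the bond C7-N1, which joins the carbonyl carbon C7 to the amide nitrogen N1. The step is a rotation about the carbon-nitrogen bond in an N-aryl amide. On N1 sit H1 and the ring carbon C5, and the ring nitrogen N6 stands beside C5. Both geometries and energies are those of OrbMol v2, which is a neural network potential.

A forecaster, given the drawing, the kind of step and a note on the starting form but no number, reasoned first from the amide. It took the turn to break the donation of the nitrogen lone pair into the carbonyl, and it judged that the pyrazine ring, already drawing on that lone pair, would bring the barrier below that of a simple alkyl amide. Against this it weighed a well-stabilised start, with the ring lying in the amide plane, a ring carbon-hydrogen near O2, and H1 reaching the pyridone oxygen on the C4 side in an internal hydrogen bond. Both contacts would be lost on turning, and that pushed its estimate up. It placed the end form clearly uphill, with H1 beside O2, the pyrazine ring pressed against C4 and its bulky groups, and the internal hydrogen bond gone. At the transition state it pictured a pyramidal nitrogen and a bond C7-N1 close to single, kept slightly short of a full single bond by donation into the pyrazine ring.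

The calculation comes next, and a complete answer opens with the energies. Gas-phase electronic energy is meant, measured from the starting form. It finds a 5.8 kcal/mol barrier and a barrier of 9.0 kcal/mol for the way back. The barrier rests on a single starting conformer. On the barrier the forecaster offered 17.0 kcal/mol, which is 11.2 kcal/mol too high. Counted from the start, the final form is 3.2 kcal/mol lower. The guess for the end minus the start, 6.0 kcal/mol, turned out 9.2 kcal/mol too high.

The geometry comes second, beginning with the groups on N1. The side of O2 is held by C5 at the start and by H1 at the end. The torsion O2-C7-N1-C5 moves from about 10° at the start to -57° at the saddle point and to about -165° at the end, and the dihedral angle O2-C7-N1-H1 reads 79° in the transition state, against about 160° at the start and about 15° at the end. At the saddle point both groups on N1 lean toward O2, one on each face of the carbonyl plane. How does the axis itself respond? C7-N1 runs from 1.38 Å through 1.45 Å at the saddle point to 1.39 Å. For the axis at the saddle point the guess stood at 1.43 Å, 0.02 Å too short. The atoms around it complete the picture. The sum of the three bond angles at N1 moves from 355° through about 345° at the saddle point to 360°, and C7-O2 moves from 1.21 Å at the start to 1.19 Å at the saddle point and to 1.21 Å at the end. C7-C4 reads 1.52 Å at the saddle, against 1.53 Å at the start and 1.53 Å at the end. A turn about C5-N1 comes with the motion, and the tilt about C5-N1, counted from flat, is about 70° at the start, about 35° at the saddle and about 30° at the end. The guess that the pyrazine ring lies in the amide plane at the start did not hold for this conformer.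

Limits belong in any full answer. Just one of the two paths over the top was computed. The reference level of these energies closes the account. OrbMol v2 imitates ωB97M-V with def2-TZVPD.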